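Two paths leave the same molecule, `C1CCC(/[CH:7]=[CH:2]\[O:6][CH2:8][CH:1]=[CH2:9])C1`, and arrive at the same aldehyde, `C1CCC([C@H:7]([CH2:9][CH:1]=[CH2:8])[CH:2]=[O:6])C1`; what differs is the shape they pass through on the way. The whole change, atom for atom, is `C1CCC(/[CH:7]=[CH:2]\[O:6][CH2:8][CH:1]=[CH2:9])C1>>C1CCC([C@H:7]([CH2:9][CH:1]=[CH2:8])[CH:2]=[O:6])C1`.

I read the drawing first. The ether oxygen O6 has two carbon neighbours: C2 on the vinyl side and C8 on the allyl side. C2 is double-bonded to C7, and C7 carries the ring of five carbons. C8 is a methylene joined to C1, and C1 is double-bonded to the terminal carbon C9. Walk along that chain, C7, C2, O6, C8, C1, C9, and the two ends are the atoms that must meet.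

One bond forms, C7-C9, and one bond breaks, O6-C8. The rest is a shift of double bonds: C2-O6 rises to a double bond, C8-C1 rises to a double bond, C7-C2 drops to a single bond and C1-C9 drops to a single bond. The aldehyde group now sits at C2 and O6, and C7 holds four different groups: hydrogen, the ring, C2 and C9.

Every one of these changes belongs to both paths. The difference lies in the name of the transition state: the reacting atoms form a ring of six atoms, and on one path that ring is a boat, on the other a chair.

One convention for the bond changes: bond orders are Wiberg bond orders in the IAO basis, at B3LYP-D3(BJ)/def2-SVP. Now the open questions. How long are C7-C9 and O6-C8 at each transition state? How far has each of these two bonds come, and which has come further? How high is the barrier on each path, and what separates the two shapes?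

Take the boat. The optimised structure has 2.51 Å for C7-C9 and 2.03 Å for O6-C8 at the boat transition state. In terms of bond order, C7-C9 stands at 27% of its change in bond order, and O6-C8 stands at 63% of its change in bond order. Which of the two has moved further on this path? O6-C8 is further along than C7-C9 at the boat transition state.

Now the chair, with the same two bonds to inspect. The optimised structure here has 2.41 Å for C7-C9 and 1.94 Å for O6-C8 at the chair transition state. Again in terms of bond order, C7-C9 stands at 30% of its change in bond order, and O6-C8 stands at 55% of its change in bond order. The same question applies to this path, and O6-C8 is further along than C7-C9 at the chair transition state.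

Next comes the energy. Barriers are counted from the reactant at its lowest located minimum; unless something else is named they are given in electronic energy, in the gas phase, at ωB97M-V/def2-TZVP//B3LYP-D3(BJ)/def2-SVP. For the two shapes, going from the boat path to the chair path lowers the barrier in electronic energy above the reactant at its lowest located minimum at ωB97M-V/def2-TZVP//B3LYP-D3(BJ)/def2-SVP in the gas phase by 5.9 kcal/mol, from 36.7 kcal/mol to 30.8 kcal/mol. Between the two, the chair path is favoured over the boat path, of the paths computed.

What about the product side? Both paths end at the aldehyde, and the reaction energy in electronic energy between the separate, relaxed molecules of the two sides at ωB97M-V/def2-TZVP//B3LYP-D3(BJ)/def2-SVP in the gas phase on the boat path, -18.7 kcal/mol, and that on the chair path, -18.7 kcal/mol, are about the same.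

Where along the path do the two transition states stand? In the calculation, the transition state is central in both paths.

Set side by side, the breaking bond comes first. O6-C8 at the chair transition state, 1.94 Å, is shorter than that bond at the boat transition state, 2.03 Å. As for its progress, the share of its change in bond order that O6-C8 has made at the chair transition state, 55%, is smaller than that at the boat transition state, 63%.

The forming bond is the other half of the comparison. The share of its change in bond order that C7-C9 has made at the boat transition state, 27%, and that at the chair transition state, 30%, are about the same. Its length at the two saddle points is the remaining number: C7-C9 at the chair transition state, 2.41 Å, is shorter than that bond at the boat transition state, 2.51 Å.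

The method that produced the geometries gives its own pair of energies, and the barrier in electronic energy above the reactant at its lowest located minimum at B3LYP-D3(BJ)/def2-SVP in the gas phase on the chair path, 25.4 kcal/mol, is lower than that on the boat path, 30.2 kcal/mol.

Does the barrier go along with the C7-C9 distance at the transition state?

In this pair the lower barrier in electronic energy above the reactant at its lowest located minimum at ωB97M-V/def2-TZVP//B3LYP-D3(BJ)/def2-SVP in the gas phase goes with the shorter C7-C9 distance at the transition state.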